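`C[C:6]1=[C:7](c2ccco2)[CH2:5][C:4](=O)[O:3][CH2:9]1`

A furan ring sits on C7, joined through the furan carbon next to its oxygen, and a methyl group sits on C6. C6 and C7 are joined by a double bond, so each of these two groups stands on an alkene carbon. Next to C7 lies C5, a methylene with two hydrogens and nothing else on it besides its ring neighbours. Next to C6 lies C9, also a methylene. C5 is bonded to C4, the carbonyl carbon, and C9 is bonded to O3, the ring oxygen. C4 and O3 are bonded to each other, and with the carbonyl oxygen on C4 they make up the ester group. The molecule, with its labels, is `C[C:6]1=[C:7](c2ccco2)[CH2:5][C:4](=O)[O:3][CH2:9]1`. Counted round, the ring that holds the ester group has six atoms, five carbons and one oxygen.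

The whole change is `C[C:6]1=[C:7](c2ccco2)[CH2:5][C:4](=O)[O:3][CH2:9]1>>C[C:6]([C:7](c1ccco1)=[CH2:5])=[CH2:9].O=[C:4]=[O:3]`. C5-C4 breaks and C9-O3 breaks, which opens the ring in two places and frees the ester carbon with both its oxygens. In the fragment that leaves, O3-C4 rises to a double bond, and the result is carbon dioxide, `O=C=O`. In the carbon chain that stays, C5-C7 rises to a double bond, C6-C9 rises to a double bond, and C7-C6 drops to a single bond. What remains is the diene `[CH2:9]=[C:6](C)[C:7](=[CH2:5])c1ccco1`, an open chain with C5 and C9 as its two methylene ends and C7 and C6 as its inner carbons. The furan ring stays on C7 and the methyl group stays on C6, so each inner carbon of the diene carries one of these groups and one methylene end. No bond of the furan ring is among those that change.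

38 reactions that we have computed ourselves make up a card of this reaction's class: each, as drawn, a retro-hetero-Diels-Alder loss of carbon dioxide from a 3,6-dihydro-2-pyranone to a diene, each with a path that joins its two ends; all of them start from a 3,6-dihydro-2-pyranone with groups at positions 4 and 5, and have an aryl or hetaryl group as their varied group. At ωB97M-V/def2-TZVP//B3LYP-D3(BJ)/def2-SVP in the gas phase, all energies are electronic; a barrier counts from the minimum at the reactant end of the path. From 43.0 kcal/mol to 48.5 kcal/mol run the middle eight tenths of the card's barriers; the median of all is 44.5 kcal/mol. How far such an estimate carries, the members show: left out in turn and given the median of the others, they are missed by 1.7 kcal/mol on the mean; for 71% of them the estimate lies within two kcal/mol. Left out in its turn, this reaction is given 44.6 kcal/mol. Its calculated barrier is 44.0 kcal/mol. This barrier lies inside the span in which eight of ten of the card's barriers lie. At 0.6 kcal/mol too high, the estimate's miss is smaller than the card's mean error of 1.7 kcal/mol. At the saddle point, C5-C4 measures 1.70 Å to 1.78 Å in eight of ten of the card's reactions, 1.75 Å by the card's estimate and 1.69 Å in the calculation; C9-O3 measures 2.17 Å to 2.25 Å in eight of ten of the card's reactions, 2.22 Å by the card's estimate and 2.29 Å in the calculation. Judged by how far the bond changes have come, the transition state is central.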